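`C[C@@H:6]1[C:2](Cc2ccccc2)=[CH:8][CH2:1][S:9]1(=O)=O`

Start with the ring as drawn. C6 carries a methyl group and is bonded to S9. Next to it, C2 carries a benzyl group and a double bond to C8. C1, on the other side of S9, is a plain methylene with no group on it, and S9 holds two oxygens. The reaction as drawn is `C[C@@H:6]1[C:2](Cc2ccccc2)=[CH:8][CH2:1][S:9]1(=O)=O>>C/[CH:6]=[C:2](/Cc1ccccc1)[CH:8]=[CH2:1].O=[S:9]=O`.

As drawn, from left to right, this step is a cheletropic loss of sulfur dioxide from a 3-sulfolene to a diene.

C6-S9 and C1-S9 break. C6-C2 and C8-C1 gain double-bond character, and C2-C8 drops to a single bond.

From the structures one would expect a single transition state with the two carbon-sulfur bonds stretching in the same motion. The forecaster concluded that no intermediate would appear and that the path would run in one stage. The forecaster reasoned that C6, with its methyl group, would hold sulfur less firmly than C1. It reasoned that the benzyl group on C2 would add a little further help on that side. The forecaster expected C6-S9 to lengthen ahead of C1-S9. The forecaster assumed that losing sulfur dioxide would cost electronic energy overall. That should push the transition state past the midpoint. It reasoned that the long separations on the product side would pull it back. The forecaster concluded that the transition state would be central. The forecaster thought that the methyl and benzyl groups should shave a little off the barrier.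

By bond order is meant the Wiberg bond order in the IAO basis. For the energies that come, barriers are counted from the minimum at the reactant end of the path; unless something else is named they are given in electronic energy, in the gas phase, at B3LYP-D3(BJ)/def2-SVP.

Now follow S9 and its two bonds to carbon. In the calculation, 26% into the stretch of the path in which the bonds change, the electronic energy at B3LYP-D3(BJ)/def2-SVP in the gas phase stands at 17.8 kcal/mol above the minimum at the reactant end of the path; C6-S9 is 1.97 Å long (bond order 0.63), C1-S9 is 2.19 Å long (0.52).

Where does the transition state lie? The transition state lies at 52% of the stretch of the path in which the bonds change. The blind forecast that the transition state would be central holds: judged by how far the bond changes have come, the transition state is central.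

The bonds to look at there are again C6-S9 and C1-S9. Here 52% into the stretch of the path in which the bonds change, the electronic energy at B3LYP-D3(BJ)/def2-SVP in the gas phase stands at 23.6 kcal/mol above the minimum at the reactant end of the path; C6-S9 is 2.19 Å long (bond order 0.41), C1-S9 is 2.49 Å long (0.26). At 52% of that stretch the path is not yet at its end: the energy there lies 22.1 kcal/mol above the minimum at the product end of the path. The step as a whole comes out with a reaction energy in electronic energy between the minima at the two ends of the path at B3LYP-D3(BJ)/def2-SVP in the gas phase that comes to 1.5 kcal/mol.

Do C6-S9 and C1-S9 change together or one after the other? The blind forecast that C6-S9 would change before C1-S9 along the path has the numbers leaning against it: they put C1-S9 ahead, though not by enough on every measure for a firm call. C6-S9 reaches half of its change at 54% of the stretch of the path in which the bonds change, and C1-S9 reaches half of its change at 41% of that stretch. At the transition state, C1-S9 is further along than C6-S9.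

And the path as a whole? The blind forecast that the path would run in one stage holds: along the path the bonds change in one stage.

How high is the climb? In the calculation it is a barrier in electronic energy above the minimum at the reactant end of the path at B3LYP-D3(BJ)/def2-SVP in the gas phase that comes to 23.6 kcal/mol. Beside it stands a barrier in electronic energy above the minimum at the reactant end of the path at ωB97M-V/def2-TZVP//B3LYP-D3(BJ)/def2-SVP in the gas phase that comes to 38.4 kcal/mol. The blind forecast of 33.0 kcal/mol for the barrier in electronic energy above the minimum at the reactant end of the path at B3LYP-D3(BJ)/def2-SVP in the gas phase came out 9.4 kcal/mol too high. With the geometries unchanged, a better level, ωB97M-V/def2-TZVP, gives this step a reaction energy of +15.1 kcal/mol.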